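In the reaction `CCC(=O)[C@@:6]1(CC)[CH2:3][C:9](=O)[O:7]1>>CCC(=O)[C:6](CC)=[O:7].O=[C:9]=[CH2:3]`, an ethyl group and a propanoyl group sit on C6 of the reactant. As drawn, from left to right, this step is a [2+2] cycloreversion of a beta-lactone to a ketene and a carbonyl compound. The reactant holds a four-membered ring of three carbons and one oxygen. C6 is bonded to the methylene carbon C3 and to the ring oxygen O7, while C9 links C3 to O7 and bears a carbonyl oxygen outside the ring. C6 is drawn with a defined configuration, and the same carbon in the product carries no such mark. Two bonds break: C3-C6 and O7-C9. C6-O7 rises to a double bond, and C3-C9 rises to a double bond. The product that contains C6 has two carbonyl groups on adjacent carbons: C6, now bearing the ethyl group and O7, is bonded directly to the carbonyl carbon of the propanoyl group. The other product is the ketene, whose chain runs from the methylene carbon C3 through C9 to the oxygen on C9, with two double bonds meeting at C9. A solvent model enters by single points alone, on the geometries optimised in the gas phase; the zero of every barrier is the reactant at its lowest located minimum; all barriers rest on electronic energies from B3LYP-D3(BJ)/def2-SVP. This step has a barrier of 54.6 kcal/mol in a conductor-like polarizable continuum model of acetonitrile and one of 55.0 kcal/mol in the SMD (solvation model based on density) continuum model of acetonitrile: the change of model shifts the barrier by +0.4 kcal/mol. With 167 steps of this class counted, the shift of the barrier has +0.5 kcal/mol as its median and +0.3 kcal/mol to +0.8 kcal/mol as the span of eight in ten; this step, itself counted, lies within that span. When a further step of the class is taken up, the barrier in the SMD model of acetonitrile is estimated as the one in the conductor-like model of acetonitrile plus 0.5 kcal/mol, in most cases within 0.3 kcal/mol, the farthest that the span runs from its median; the margin is on the shift alone, not on how true either model is; at 0.3 kcal/mol the margin is over half of the median's 0.5 kcal/mol: the rule says which way the barrier shifts rather than how far. For the step at hand, 54.6 kcal/mol plus 0.5 kcal/mol gives 55.1 kcal/mol; the calculation in the SMD model of acetonitrile gives 55.0 kcal/mol, so that 0.1 kcal/mol lies between the two, inside the margin; the barrier in the conductor-like model of acetonitrile, left as it is, lies 0.4 kcal/mol from the value computed in the SMD model of acetonitrile.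

How often such an estimate holds was counted on some computed cases of the class; for further cases it may hold less often.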